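The question is how high the barrier of the step `CCC[CH2:5][S:3][S@@:6](C)=[O:9]>>CCC[CH:5]=[S:3].C[S:6][OH:9]` stands, and how that figure varies with the kind of energy quoted and with the point from which it is counted.

H5-O9 forms, H5-C5 breaks and S3-S6 breaks: one bond is made and two are lost. C5-S3 gains double-bond character, and S6-O9 drops to a single bond. H5 travels from C5 to O9, while S3 stays on C5 and O9 stays on S6. The five atoms H5, C5, S3, S6 and O9 form the ring of the transition state. The propyl chain on C5 and the methyl group on S6 stand outside that ring.

The step drawn here, read from left to right, is a syn elimination of a thiosulfinate over five centres, giving a thiocarbonyl compound and a sulfenic acid.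

Two questions are open. How high does the saddle point lie above the reactant? And how far does that height shift from one kind of energy to the next?

Unless something else is named, an energy here is an electronic energy at ωB97M-V/def2-TZVP on geometries from B3LYP-D3(BJ)/def2-SVP in the gas phase and a barrier is counted from the reactant at its lowest located minimum. The calculation assigns the step a barrier that comes to 27.6 kcal/mol above the reactant at its lowest located minimum, in electronic energy at ωB97M-V/def2-TZVP//B3LYP-D3(BJ)/def2-SVP in the gas phase.

What happens once the vibrations enter the count? Zero-point energy is the vibrational energy that a molecule keeps even in its lowest vibrational state. With that term included, the step has a barrier that comes to 23.4 kcal/mol above the reactant at its lowest located minimum, in electronic energy with zero-point energy at ωB97M-V/def2-TZVP//B3LYP-D3(BJ)/def2-SVP in the gas phase. Going from electronic energy to electronic energy with zero-point energy at B3LYP-D3(BJ)/def2-SVP in the gas phase lowers the barrier, counted from the reactant at its lowest located minimum, by 4.2 kcal/mol.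

Enthalpy is the next kind of energy on the way. Here the step has a barrier that comes to 23.5 kcal/mol above the reactant at its lowest located minimum, in enthalpy at ωB97M-V/def2-TZVP//B3LYP-D3(BJ)/def2-SVP in the gas phase. Free energy comes after it, and the harmonic treatment of the vibrations yields a barrier that comes to 22.5 kcal/mol above the reactant at its lowest located minimum, in free energy (harmonic, 1 atm) at ωB97M-V/def2-TZVP//B3LYP-D3(BJ)/def2-SVP in the gas phase. What do the low modes do to the figure? Treated after Grimme, they give a barrier that comes to 22.9 kcal/mol above the reactant at its lowest located minimum, in free energy (low modes after Grimme, 1 atm) at ωB97M-V/def2-TZVP//B3LYP-D3(BJ)/def2-SVP in the gas phase. And the standard state? Moving to the molar standard state, the harmonic treatment gives a barrier that comes to 22.5 kcal/mol above the reactant at its lowest located minimum, in free energy (harmonic, 1 M) at ωB97M-V/def2-TZVP//B3LYP-D3(BJ)/def2-SVP in the gas phase. With the low modes after Grimme, that standard state gives a barrier that comes to 22.9 kcal/mol above the reactant at its lowest located minimum, in free energy (low modes after Grimme, 1 M) at ωB97M-V/def2-TZVP//B3LYP-D3(BJ)/def2-SVP in the gas phase.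

From where is the barrier counted? The reactant `CCCCS[S@@](C)=O` is one molecule, so no complex of two partners comes into it. The end of the path on the reactant side is a minimum, and it serves as a starting point of its own. Counted from that point, the step has a barrier that comes to 27.5 kcal/mol above the minimum at the reactant end of the path, in electronic energy at ωB97M-V/def2-TZVP//B3LYP-D3(BJ)/def2-SVP in the gas phase.

Where does the step lead? The path has a reaction energy that comes to 16.1 kcal/mol between the minima at the two ends of the path, in electronic energy at ωB97M-V/def2-TZVP//B3LYP-D3(BJ)/def2-SVP in the gas phase. The calculation returns a reaction energy that comes to 6.7 kcal/mol between the minima at the two ends of the path, in electronic energy at B3LYP-D3(BJ)/def2-SVP in the gas phase.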